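Question: for the double hydrogen transfer `[H]/[N:4]=[C:1](\C)O.N[NH:7][CH3:6]>>N[N:7]=[CH2:6].C[CH:1](O)[NH2:4]`, describe how the bonds change along the path, where the transition state lies and how high the barrier is.

The reacting atoms C1, N4, H6, C6, N7 and H7 form a ring of six atoms at the transition state. This ring is read off the two partners. In `[H]/[N:4]=[C:1](\C)O` the carbon C1 carries a methyl group and a hydroxyl group and is doubly bonded to N4, which bears one hydrogen. In `N[NH:7][CH3:6]` the nitrogen N7 carries an amino group, the hydrogen H7 and the methyl carbon C6, and H6 is one of the hydrogens on C6. The products are `[CH2:6]=[N:7]N` and `C[CH:1]([NH2:4])O`. To get there, H7 leaves N7 and goes to C1, while H6 leaves C6 and goes to N4. Written as bonds: H7-C1 forms, H6-N4 forms, N7-H7 breaks and C6-H6 breaks. In the drawn structures C6-N7 rises to a double bond and C1-N4 drops to a single bond.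

Three things are open. Does the path pass through one stage or through several? Where on it does the transition state lie? And at that point, which of the two hydrogens has come further on its way across the ring?

Two conventions are needed to follow the path. For the bonds, charges are IAO charges and bond orders are Wiberg bond orders in the IAO basis. For the energies, what follows is electronic energy at B3LYP-D3(BJ)/def2-SVP in the gas phase wherever nothing else is named, with each barrier counted from the complex of the two partners.

Start at the reactant end and look at the two gaps across the ring, from H7 to C1 and from H6 to N4, beside the two bonds that still hold these hydrogens. The calculation finds that at 2% of the stretch of the path in which the bonds change the electronic energy at B3LYP-D3(BJ)/def2-SVP in the gas phase is 18.8 kcal/mol above the complex of the two partners, with H7-C1 at 1.92 Å (bond order 0.04), H6-N4 at 1.81 Å (0.07), N7-H7 at 1.03 Å (0.88), C6-H6 at 1.10 Å (0.88).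

On the number of stages, the path has a single stage. As for the position of the top, the transition state lies at 43% of the stretch of the path in which the bonds change, and judged by how far the bond changes have come, the transition state is central.

Now the two hydrogens at the top of the path. Each of them sits between the atom it leaves and the atom it goes to, and the four bond changes can be compared in pairs. For the two new bonds, at the transition state, H7-C1 is less advanced than H6-N4. For the new bond to nitrogen against the old one, at the transition state, H6-N4 is further along than N7-H7. For the two bonds that are given up, at the transition state, C6-H6 is further along than N7-H7.

Next, step just past the top and look at the same four distances again, asking for each hydrogen to which side of the ring it now belongs. In the computed path, at 49% of the stretch of the path in which the bonds change the electronic energy at B3LYP-D3(BJ)/def2-SVP in the gas phase is 47.7 kcal/mol above the complex of the two partners, with H7-C1 at 1.29 Å (bond order 0.53), H6-N4 at 1.15 Å (0.66), N7-H7 at 1.34 Å (0.38), C6-H6 at 1.54 Å (0.27).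

What remains is the height of the climb. The top of the path corresponds to a barrier in electronic energy above the complex of the two partners at B3LYP-D3(BJ)/def2-SVP in the gas phase that comes to 50.7 kcal/mol. A single-point energy on the same geometries yields a barrier in electronic energy above the complex of the two partners at ωB97M-V/def2-TZVP//B3LYP-D3(BJ)/def2-SVP in the gas phase that comes to 60.9 kcal/mol.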